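I begin at the reactant end: two molecules, no bond yet between them. The reaction as drawn is `N#CC[C:6](CC#N)=[S+:2][O-:3].C[C:1]#[C:9]CO>>C[C:1]1=[C:9](CO)[C:6](CC#N)(CC#N)[S:2][O:3]1`. The step drawn here, read from left to right, is a 1,3-dipolar cycloaddition of a sulfine (a thiocarbonyl oxide) to an alkyne.

The sulfine is `N#CC[C:6](CC#N)=[S+:2][O-:3]`. C6 carries two cyanomethyl groups and a double bond to S2. S2 bears the positive formal charge. O3 sits on S2 and bears the negative one. The alkyne is `C[C:1]#[C:9]CO`. C1 and C9 share the triple bond. C1 carries a methyl group, C9 a hydroxymethyl group.

Now the bonds. Two bonds form: C6-C9 and O3-C1. So O3 goes onto the carbon with the methyl group, and C6 goes onto the carbon with the hydroxymethyl group. C6-S2 drops to a single bond. C1-C9 is drawn triple on the left and double on the right. S2 stays between C6 and O3. The product is `C[C:1]1=[C:9](CO)[C:6](CC#N)(CC#N)[S:2][O:3]1`. It has a ring of five atoms: C1, C9, C6, S2, O3, and back to C1. Its formal charges are gone. The two cyano groups stand outside all of this. I commit to that reading.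

Now I need numbers, so I fix the terms. What follows is electronic energy at B3LYP-D3(BJ)/def2-SVP in the gas phase, with each barrier counted from the complex of the two partners, wherever nothing else is named. Bond orders are Wiberg bond orders in the IAO basis.

I watch C6-C9 and O3-C1 from here on. Where does the transition state lie, and where do these two bonds stand there? 37% of the way along the stretch of the path in which the bonds change, the electronic energy at B3LYP-D3(BJ)/def2-SVP in the gas phase lies 22.7 kcal/mol above the complex of the two partners; C6-C9 measures 2.22 Å (bond order 0.35), O3-C1 measures 2.25 Å (0.26).

How high is the barrier? In the calculation, the climb is a barrier of 22.7 kcal/mol in electronic energy above the complex of the two partners at B3LYP-D3(BJ)/def2-SVP in the gas phase. Beside it stands a barrier of 29.1 kcal/mol in electronic energy above the complex of the two partners at ωB97M-V/def2-TZVP//B3LYP-D3(BJ)/def2-SVP in the gas phase.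

How far have the two forming bonds come at the transition state? Early or late is judged here by the bond orders: on average the two forming bonds have come 30% of their way at the transition state (early under 40%, late over 60%), which makes it early; the place on the way, in per cent of the stretch, is a second measure. Along the path the bonds change in one stage.

I go on along the path. What do C6-C9 and O3-C1 look like at a point past the transition state? 73% of the way along the stretch of the path in which the bonds change, the electronic energy at B3LYP-D3(BJ)/def2-SVP in the gas phase lies 1.4 kcal/mol below the complex of the two partners; C6-C9 measures 1.78 Å (bond order 0.84), O3-C1 measures 1.82 Å (0.72).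

Then, the path goes on beyond the point at 73% of that stretch: the energy there is still 47.0 kcal/mol above the minimum at the product end of the path. The calculation gives a reaction energy of -48.4 kcal/mol in electronic energy between the minima at the two ends of the path at B3LYP-D3(BJ)/def2-SVP in the gas phase. The def2-SVP basis is too small for the bonds of oxidised sulfur. With the geometries unchanged, a better level, ωB97M-V/def2-TZVP, gives this step a reaction energy of -43.4 kcal/mol.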